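Notes on this step: `O=[C:1]=[CH:4]/[CH:5]=[C:3](/c1ccc(Cl)cc1)[CH:2]=[CH2:7]>>O=[C:1]1[CH2:7][CH:2]=[C:3](c2ccc(Cl)cc2)[CH:5]=[CH:4]1`.

Start on the left. C1 carries the oxygen and is doubly bonded to C4, which makes this the ketene end of the chain. C4 has one hydrogen and a single bond to C5. C5 has one hydrogen and a double bond to C3. C3 is the substituted carbon: it bears the para-chlorophenyl group and also the vinyl group, whose inner carbon is C2 and whose terminal methylene carbon is C7. So the chain runs C1, C4, C5, C3, C2, C7, with the ketene carbon at one end and the methylene carbon at the other.

Now the right side. C1 and C7 are bonded to each other, so the chain has become a six-membered ring, and C1 is a ring ketone carbon with C7 on one side and C4 on the other. C3 lies across the ring from C1 and still bears the para-chlorophenyl group. C7 has two hydrogens on both sides of the arrow, and C2, C4 and C5 have one each, so no hydrogen moves.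

Bond by bond: C1-C7 forms, and nothing breaks. C1-C4 drops to a single bond, C5-C3 drops to a single bond, and C2-C7 drops to a single bond. C4-C5 rises to a double bond, and C3-C2 rises to a double bond. The carbon-oxygen double bond on C1 stands on both sides, and no bond of the chlorophenyl ring changes.

How high is the barrier to closing C1-C7?

Energies are electronic, at B3LYP-D3(BJ)/def2-SVP; the barrier is counted from the minimum at the reactant end of the path; each number in a solvent rests on single points at the gas-phase geometries and is set against the gas phase; 0.5 kcal/mol or less counts as about the same.

Joining C1 to C7 comes out in the calculation with a barrier of 6.8 kcal/mol in the gas phase.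

In acetonitrile the conductor-like model lowers the barrier by 0.4 kcal/mol and SMD lowers it by 0.7 kcal/mol: the first counts as about the same as in the gas phase.

In toluene the conductor-like model lowers the barrier by 0.2 kcal/mol and SMD lowers it by 0.5 kcal/mol: both count as about the same as in the gas phase.

Between the two solvents in the conductor-like model the barrier differs by 0.2 kcal/mol, which counts as about the same.

By charge is meant the IAO charge.

The labelled atoms are the chain carbons as drawn, C1, C4, C5, C3, C2 and C7: C1-C7 forms, C1-C4, C5-C3 and C2-C7 each drop to a single bond, and C4-C5 and C3-C2 each rise to a double bond.

Signs aside, the labelled atoms bear about as much charge at the transition state as at the reactant end of the path.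

Take 100 steps computed alike whose labelled atoms bear about as much charge, signs aside, at the transition state: acetonitrile in the conductor-like model lowers the barrier in 51 of them, leaves it about the same in 33 and raises it in 16; this step is among the 33 with about the same barrier; in SMD acetonitrile lowers this step's barrier.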